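`c1cccc2n(Cc3nnc(o3)SC[CH2:5][C:2](=[O:4])[NH:3][c:6]3[c:7](Cl)cccc3Cl)nnc12`

Start with the rings. A benzene ring carries the amide nitrogen N3 at C6, with a chlorine on each neighbouring ring carbon, C7 being one of those two. From the carbonyl carbon C2, a chain runs through the methylene C5 and a second methylene to a sulfur. That sulfur sits on an oxadiazole ring, and one further methylene links the oxadiazole to a ring nitrogen of a benzotriazole. Here it is: `c1cccc2n(Cc3nnc(o3)SC[CH2:5][C:2](=[O:4])[NH:3][c:6]3[c:7](Cl)cccc3Cl)nnc12` The moving part is C2-N3. The motion is a turn around the carbon-nitrogen bond of an N-aryl amide. Start and end share one drawing, with every bond kept. The neural network potential OrbMol v2 produced both energies and geometries. The forecaster had the structures, the kind of step and a remark on the starting form, and no number.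

The forecaster saw H3 on the oxygen side at the start, which put C6 beside the methylene C5 in the less favoured cis arrangement of a secondary amide, and it took the ordinary trans end form to lie downhill. It reasoned that the ortho chlorines held the ring almost perpendicular to the amide plane in both forms, removing most of the ring-methylene clash at the start and placing the chlorines near O4 at the end. It therefore judged the preference for the end form to be smaller than in a flat anilide, though better dipole alignment still favoured that form. The barrier, it argued, came from breaking the overlap of the nitrogen lone pair with the carbonyl, and while the twisted ring competed little for that lone pair, its poor electron supply made nitrogen a weaker donor. With nothing around the molecule in the gas phase to stabilise the polar ground state, it placed the barrier under the usual values, and it remembered that the climb began from the higher form. At the saddle it pictured C2-N3 losing its partial double bond and stretching toward a single bond, with nitrogen pyramidalised. It gave the distant sulfur chain and the heterocycles little weight.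

Now the calculation. Gas-phase electronic energy is meant, counted from the starting minimum. The climb comes to a barrier of 14.1 kcal/mol. The barrier belongs to a single initial conformer. The guess for the barrier, 14.5 kcal/mol, proved 0.4 kcal/mol too high. The end lies 3.0 kcal/mol below the start. That leaves a return barrier of 17.1 kcal/mol. The guess for end minus start, -2.0 kcal/mol, came out 1.0 kcal/mol too high. OrbMol v2 mimics ωB97M-V in def2-TZVPD.

On to the geometry, point by point. H3 and C6 trade places: H3 is on the side of O4 in the first minimum, C6 in the second minimum. The torsion angle O4-C2-N3-H3 is about 5° in the first minimum, 51° at the saddle point and about 170° in the second minimum. The torsion angle O4-C2-N3-C6 reads -81° in the transition state, against about 175° in the first minimum and about 5° in the second minimum. At the saddle point both groups on N3 lean toward O4, one on each face of the carbonyl plane. Now the bond itself. C2-N3 is 1.36 Å in the first minimum, 1.44 Å in the transition state and 1.36 Å in the second minimum. The forecast of 1.44 Å for the axis at the transition state met the computed value. In the first minimum the sum of the three bond angles at N3 is 360°, at the saddle point about 345°, in the second minimum 358°. C2-C5 goes from 1.52 Å through 1.51 Å in the transition structure to 1.52 Å. N3-C6 turns as well on the way. The twist about N3-C6 (zero when flat) goes from about 85° in the first minimum to about 25° at the saddle point and to about 75° in the second minimum. Just one of the two paths over the top was followed.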